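The groups at the reacting atoms can be read directly off the drawn reaction, `O=[C:4]1[CH2:1][CH:2]=[CH:6][C@H:9](c2ccccc2Cl)[O:3]1>>O=[C:4]=[O:3].Clc1ccccc1/[CH:9]=[CH:6]/[CH:2]=[CH2:1]`. C9 carries an ortho-chlorophenyl group and one hydrogen, and it is a stereocentre; C1 is a methylene carbon with two hydrogens; C2 and C6 each carry one hydrogen; C4 carries the carbonyl oxygen. The reactant, `O=C1CC=C[C@H](c2ccccc2Cl)O1`, is a six-membered ring of five carbons and one oxygen. The products are `O=C=O` and `C=C/C=C/c1ccccc1Cl`, an open-chain diene with the aryl group on one terminal carbon and a bare methylene as the other terminal carbon. The step drawn here, read from left to right, is a retro-hetero-Diels-Alder loss of carbon dioxide from a 3,6-dihydro-2-pyranone to a diene.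

Going round the ring of the reactant, O3 is bonded to C4 and to C9, C1 stands between C4 and C2, and C6 stands between C2 and C9. The one carbon-carbon double bond of the ring joins C2 and C6, and its two ring neighbours, C1 and C9, are both saturated carbons. Two bonds break. C1-C4 breaks, which separates the methylene carbon from the carbonyl carbon. C9-O3 breaks, which separates the aryl-bearing carbon from the ring oxygen. No bond forms between atoms that were unconnected in the reactant; the remaining changes are changes of order between atoms already bonded. O3-C4 rises to a double bond, so C4 becomes the central carbon of carbon dioxide, flanked by O3 and the former carbonyl oxygen. C1-C2 rises to a double bond, C6-C9 rises to a double bond, and C2-C6 drops to a single bond. The four carbons C1, C2, C6 and C9 stay connected as one chain, and that chain is the backbone of the diene. No hydrogen moves: C1 keeps its two, and C2, C6 and C9 keep one each. The aryl group stays on C9, with its chlorine untouched on the ring carbon next to the point of attachment. C9 is no longer a stereocentre in the product, and the double bond C6-C9 is drawn trans, with the aryl group and C2 on opposite sides.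

How far a bond has come means the share that it has made of its change in Wiberg bond order between the path's two ends; energies are electronic, at B3LYP-D3(BJ)/def2-SVP, in the gas phase, counted from the minimum at the reactant end of the path. The barrier comes to 32.5 kcal/mol, the reaction energy to -3.9 kcal/mol. The saddle point in numbers: C1-C4 1.73 Å (bond order 0.66) and C9-O3 2.22 Å (bond order 0.25). On the mean the two breaking bonds have come 53% of their way at the saddle point; the 409 steps of its class computed alike show a median of 53%, eight of ten between 50% and 56%: this step lies inside that span. Cut in two at their median reaction energy, -0.4 kcal/mol, these steps stand so: the half with the lower reaction energies has its saddle points at a median of 53%, the other half at 54%: within a point of each other: in this class the two halves do not part; this step is of the half with the lower reaction energies. From class to class: of the 87 classes computed alike, the third whose median reaction energies are the most downhill (-107.9 kcal/mol to -31.5 kcal/mol) has its classes' saddle points at a median of 27%, the middle third 39%, the third at the uphill end (-9.5 kcal/mol to +39.7 kcal/mol) 51%; this step's class, at -0.4 kcal/mol, is of the last third; for related steps textbooks know this direction, the more downhill the earlier the saddle point, as the Hammond postulate. In 0 of every 100 steps of this step's class the bond that stands in C1-C4's place is further along at the saddle point than the one in C9-O3's, in 100 the other way round; in 0 the two are level or no call can be made; in this step C9-O3 is the further along. On a next step of this step's class allow for 3 points to either side of the class's median: eight of ten or more of its steps lie within that. On the same geometries the more reliable ωB97M-V/def2-TZVP gives this step a barrier of 39.6 kcal/mol.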